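Look at the two reactants as drawn, `[H]/[N:6]=[CH:2]/C=C` and `C=[C:1](C)[CH2:8][NH2:9]`. In the imine, N6 carries one hydrogen and is doubly bonded to C2, and C2 bears a vinyl group. In the amine, C1 is an alkene carbon that holds a methyl group, a terminal methylene and the saturated carbon C8, which in turn holds the amino nitrogen N9 with H9 on it. What has to change? The products `[NH:9]=[CH2:8]` and `C=C[CH:2]([NH2:6])[C:1](=C)C` tell you. C1-C2 forms and H9-N6 forms. C8-C1 breaks and N9-H9 breaks. C8-N9 rises to a double bond, and C2-N6 drops to a single bond. Count the reacting atoms round and you get a ring of six.

What would you say with nothing but these drawings? The forecaster reasoned that handing a proton from an amine nitrogen to a basic imine nitrogen should be intrinsically easy. It argued that a protonated N6 would make C2 an electrophile able to draw the alkene carbon over. It therefore expected N9-H9 to be further along than C8-C1 at the saddle point, with H9 beyond the middle of its transfer. The forecaster thought the carbon transfer would define the energetic top, with C8-C1 clearly stretched. On the barrier, the forecaster judged that cutting a strong bond between an alkene carbon and a saturated carbon should be demanding, and it expected the contact between the amine hydrogen and N6 to bring the figure down somewhat.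

Bond orders (Wiberg, IAO basis) and IAO charges are ours, at B3LYP-D3(BJ)/def2-SVP on the geometries of the RGD1 data set. The saddle point and the energies are that set's own: electronic energies at B3LYP-D3/TZVP in the gas phase, each side as the set optimised it, each molecule on its own. The set assigned the saddle point to this reaction with a trained classifier, and it reports no path followed from it at a DFT level.

How does the ring look at the saddle point? The optimised structure has C1-C2 at 2.21 Å and H9-N6 at 1.09 Å and C8-C1 at 1.89 Å and N9-H9 at 1.61 Å at the transition state. Take the carbon-carbon cleavage: the forecast of 2.00 Å for C8-C1 came out 0.11 Å too long, which counts as a hit. For the hydrogen, the forecast of 1.45 Å for N9-H9 came out 0.16 Å too short.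

How far has each breaking bond come? In bond-order terms, N9-H9 has made 78% of its change in bond order, and C8-C1 has made 41% of its change in bond order. The blind forecast that N9-H9 would be further along than C8-C1 at the transition state holds: at the transition state, C8-C1 is less advanced than N9-H9. The forming side reads likewise: H9-N6 has made 76% of its change in bond order at the transition state, and C1-C2 has made 36% of its change in bond order. Over the whole ring, the four forming and breaking bonds have made 58% of their change in bond order on average, and this is a central transition state.

How high is all this? The calculation finds a barrier above the separate reactants that comes to 66.8 kcal/mol. Against that number, the blind forecast of 60.0 kcal/mol for the barrier came out 6.8 kcal/mol too low. Comparing the two sides, you get a reaction energy that comes to 8.0 kcal/mol. The way back has a 58.8 kcal/mol reverse barrier above the separate products.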